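What could the forecaster see? Only the drawn structures, the list of bonds that change, and what was asked. It saw no number. I stand in the same place for a moment and read the drawing.

The reactant is `C[NH:4][C:2](=O)[CH:9]1[O:7][CH2:5]1`. C9 is a ring carbon of a three-membered ring with O7 and C5. C9 also carries the carbonyl carbon C2, and C2 carries N4. The products are `C[NH:4][CH:9]=[C:2]=O` and `[O:7]=[CH2:5]`. I go through the bonds. C9-C5 breaks. C9-O7 breaks. That leaves C5 and O7 as one small molecule. N4-C2 breaks, and C9-N4 forms. In the product the nitrogen sits on C9. Four bonds form or break in one step.

Now the forecast. The forecaster reasoned that cutting two ring bonds at C9 would cost a great deal of energy. It thought that the new carbonyl group of the small product would repay only part of that cost. It expected the ketene product to be high in energy, so that the products should lie above the reactant. On those grounds it guessed a very high barrier. The forecaster pictured N4 bridging C2 and C9 with its lone pair. It reasoned that the amide bond would stay stiff and should stretch only somewhat. It expected the new bond to C9 to be the longer of the two bridging contacts. It also expected the ring to be gone at the saddle point, and the geometry should then sit closer to the products, a late transition state.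

I turn to the geometry. The calculation gives 1.78 Å for C9-N4 and 1.51 Å for N4-C2 and 1.83 Å for C9-C5 and 2.29 Å for C9-O7 at the transition state. For the bridge itself, C9-N4 at the transition state, 1.78 Å, is longer than N4-C2, 1.51 Å.

How far has each bond come? I need a convention here: charges are IAO charges and bond orders are Wiberg bond orders in the IAO basis, at B3LYP-D3(BJ)/def2-SVP on the data set's geometries. On the nitrogen shift the calculation finds that C9-N4 stands at 57% of its change in bond order at the transition state, and N4-C2 stands at 39% of its change in bond order. On the ring it finds that C9-C5 stands at 44% of its change in bond order, and C9-O7 stands at 77% of its change in bond order. Within the ring, at the transition state, C9-C5 is less advanced than C9-O7. Over all four, the calculation finds that the four forming and breaking bonds have made 54% of their change in bond order on average at the transition state. It also gives a synchronicity of 0.84 at the transition state.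

Now the energies, and I fix the convention before I read any: barriers are counted from the reactant as the data set optimised it on its own; unless something else is named they are given in electronic energy, in the gas phase, at B3LYP-D3/TZVP. The energies are the RGD1 data set's own, at B3LYP-D3/TZVP; the set assigned the saddle point to this reaction with a trained classifier and reports no path followed from it at a DFT level; bond orders and charges are ours, at B3LYP-D3(BJ)/def2-SVP on the data set's geometries. The calculation gives a barrier of 77.6 kcal/mol in electronic energy at B3LYP-D3/TZVP in the gas phase (above the reactant as the data set optimised it on its own). For the two sides it gives a reaction energy of 35.5 kcal/mol in electronic energy at B3LYP-D3/TZVP in the gas phase (between the molecules of the two sides, each as the data set optimised it on its own). For the back reaction it gives a 42.1 kcal/mol reverse barrier in electronic energy at B3LYP-D3/TZVP in the gas phase (above the separate products, each as the data set optimised it on its own).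

I go guess by guess. On the new bond of the bridge: the blind forecast of 1.90 Å for C9-N4 at the transition state came out 0.12 Å too long, which counts as a hit. On the old bond of the bridge: the forecast of 1.60 Å for N4-C2 came out 0.09 Å too long, which counts as a hit. On the look of the saddle point: the blind forecast that the transition state would be late does not hold: this is a central transition state. On the height: the blind forecast of 64.0 kcal/mol for the barrier in electronic energy at B3LYP-D3/TZVP in the gas phase (above the reactant as the data set optimised it on its own) came out 13.6 kcal/mol too low.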